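`CC[S@:2]([CH2:9][CH3:8])=[N:7]S(=O)(=O)c1ccc(Br)cc1`

What sits on the reacting atoms? Sulfur S2 carries two ethyl groups and a double bond to N7, and N7 bears an arylsulfonyl group whose ring carries bromine. One ethyl group supplies C9, bonded to S2, and C8, the methyl end that holds H8. The step as drawn is `CC[S@:2]([CH2:9][CH3:8])=[N:7]S(=O)(=O)c1ccc(Br)cc1>>[CH2:8]=[CH2:9].CC[S:2][NH:7]S(=O)(=O)c1ccc(Br)cc1`.

As drawn, from left to right, this step is a syn elimination of a sulfilimine over five centres, the nitrogen taking the beta hydrogen, giving an alkene and a sulfenamide.

Which bonds change? H8-N7 forms, H8-C8 breaks and C9-S2 breaks, and C8-C9 rises to a double bond.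

How high should the climb be? The forecaster reasoned that the arylsulfonyl group would make N7 a weaker base, and that this would raise the barrier. The hydrogen on C8 should have no acidity beyond that of an ordinary alkyl hydrogen, and the forming double bond should gain no extra acceleration from alkene substitution. The forecaster pictured a single concerted, fairly synchronous step.

And the energy of the whole step? The forecaster reasoned that the lost carbon-sulfur and carbon-hydrogen bonds would be set against a new nitrogen-hydrogen bond and a carbon-carbon pi bond, with the sulfur-nitrogen double bond relaxing to a single bond. The forecaster argued that such eliminations would be driven by entropy and not by enthalpy, so that the electronic energy change should be uphill.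

What does the calculation give for the climb? Here the level is ωB97M-V/def2-TZVP//B3LYP-D3(BJ)/def2-SVP in the gas phase, energies are told in electronic energy and a barrier is measured from the reactant at its lowest located minimum, save where something else is named. The calculation finds a 35.1 kcal/mol barrier at ωB97M-V/def2-TZVP//B3LYP-D3(BJ)/def2-SVP in the gas phase, in electronic energy, above the reactant at its lowest located minimum for this step. On the height of the climb, the blind forecast of 26.0 kcal/mol for the barrier in electronic energy above the reactant at its lowest located minimum at ωB97M-V/def2-TZVP//B3LYP-D3(BJ)/def2-SVP in the gas phase was 9.1 kcal/mol too low.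

Where does the count start? A second starting point gives a 35.1 kcal/mol barrier at ωB97M-V/def2-TZVP//B3LYP-D3(BJ)/def2-SVP in the gas phase, in electronic energy, above the minimum at the reactant end of the path.

What do other levels give on the same structures? Keeping the structures of the saddle point and of the minima on both sides as B3LYP-D3(BJ)/def2-SVP gave them, the barrier in electronic energy above the reactant at its lowest located minimum in the gas phase is 23.4 kcal/mol at B3LYP-D3(BJ)/def2-SVP, 26.8 kcal/mol at B3LYP-D3(BJ)/6-31G(d), 34.1 kcal/mol at M06-2X/def2-TZVP and 35.1 kcal/mol at ωB97M-V/def2-TZVP. Next, set against B3LYP-D3(BJ)/def2-SVP, B3LYP-D3(BJ)/6-31G(d)//B3LYP-D3(BJ)/def2-SVP raises the barrier, counted from the reactant at its lowest located minimum, by 3.4 kcal/mol; both barriers are in electronic energy in the gas phase. Then, set against B3LYP-D3(BJ)/def2-SVP, M06-2X/def2-TZVP//B3LYP-D3(BJ)/def2-SVP raises the barrier, counted from the reactant at its lowest located minimum, by 10.7 kcal/mol; both barriers are in electronic energy in the gas phase.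

Where does the step lead? The path closes with a reaction energy of 3.4 kcal/mol at ωB97M-V/def2-TZVP//B3LYP-D3(BJ)/def2-SVP in the gas phase, in electronic energy, between the minima at the two ends of the path. The same pair of minima also has a reaction energy of -4.7 kcal/mol at B3LYP-D3(BJ)/def2-SVP in the gas phase, in electronic energy, between the minima at the two ends of the path. The separated molecules show a reaction energy of 7.8 kcal/mol at ωB97M-V/def2-TZVP//B3LYP-D3(BJ)/def2-SVP in the gas phase, in electronic energy, between the separate, relaxed molecules of the two sides. The blind forecast of 8.0 kcal/mol for the reaction energy in electronic energy between the separate, relaxed molecules of the two sides at ωB97M-V/def2-TZVP//B3LYP-D3(BJ)/def2-SVP in the gas phase was 0.2 kcal/mol too high, which counts as a hit.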